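`[c:1]1([n:7]n([C@@H]2O[C@@H]([C@H]([C@H]2O)O)CO)c2[c:2]1c([NH2:9])ncn2)-[c:8]1[cH:4]cc(c[c:5]1[CH3:6])Cl`

A: The part that moves is the bond C8-C1, the single link between two ring systems. `[c:1]1([n:7]n([C@@H]2O[C@@H]([C@H]([C@H]2O)O)CO)c2[c:2]1c([NH2:9])ncn2)-[c:8]1[cH:4]cc(c[c:5]1[CH3:6])Cl`

B: On one side lies a benzene ring with a chlorine para to C8. On the other lie the fused pyrazole and pyrimidine rings, with C1 in the five-membered ring. A sugar ring hangs from the nitrogen bonded to N7, and an amino group carrying H9 sits on the pyrimidine carbon bonded to C2.

A: Start and end are drawn alike, with no bond made or broken. What kind of step is this?

B: The step is a biaryl-type turn through the plane.

A: Which neighbours flank the bond?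

B: Around C8-C1, C2 belongs to a fused ring, N7 is bare, C5 bears a methyl group and C4 bears a hydrogen.

A: Where do the numbers come from?

B: Both geometries and energies stem from OrbMol v2, which is a neural network potential.

A: Before those numbers, give me the forecast, made from the drawing and the motion alone.

B: The forecaster took the chlorine, para to the bond, as a faint electronic influence and turned to the flat passage. It judged the methyl's trip past N7 the gentler encounter, since that nitrogen carried only a lone pair, the five-membered ring splayed its outer angles, and the methyl hydrogens could straddle that lone pair for a weak attraction. It placed the harder contact on the other side, where H4 met H9 in the plane, and it let the amino group pyramidalise or twist while the bond and both rings bent away. At the start it pictured strongly twisted rings, which cleared the methyl and let H9 lean toward the aryl face for a small stabilisation that the flat form lost. It thought conjugation gave back only a little at planarity. It therefore likened the barrier to that of a singly ortho-methylated biaryl, eased on the nitrogen side and worsened on the amino side.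

A: On what scale do we read the energies, and where does the end lie?

B: The zero is the starting minimum, in gas-phase electronic energy. The end lies at 0.2 kcal/mol against the start, which counts as level.

A: What marks the top of the path?

B: The path crosses a saddle point 11.5 kcal/mol above the start. The path started from one initial conformer.

A: How did the forecast fare on that energy?

B: The guess of 6.5 kcal/mol for the barrier was 5.0 kcal/mol too low.

A: Which atoms meet at the top?

B: At the transition state C5 faces N7 and C4 faces C2. Where C5 passes N7, H6···N7 closes to 2.49 Å in the transition structure. Where C4 passes C2, H4···H9 closes to 1.71 Å in the transition structure.

A: What do the rings do along the way?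

B: At the transition state the angle between the two ring planes comes to 17°; it is about 55° in the form it leaves and about 55° in the form it reaches. On the twist at the start the forecaster offered 60°, which is about 5° too wide.

A: What stands behind these geometries?

B: The potential was built to copy ωB97M-V in def2-TZVPD.

A: And the bond itself, with the angles at C8?

B: At the transition state C8-C1 reads 1.49 Å; it is 1.48 Å in the form it leaves and 1.48 Å in the form it reaches. The torsion angle C5-C8-C1-C2 is 161° at the saddle. The angle C5-C8-C1 keeps the value 122° from start to end.

A: Which route remains open?

B: The passage with C5 facing C2 was not computed.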